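In `O=S(=O)(c1ccccc1)[N:6]=[N+:8]=[N-:4].CC(=O)[C:1]#[CH:9]>>CC(=O)[c:1]1[n:6](S(=O)(=O)c2ccccc2)[n:8][n:4][cH:9]1`, a benzenesulfonyl group sits on the azide nitrogen N6 and an acetyl group on the alkyne carbon C1. The step drawn here, read from left to right, is a 1,3-dipolar cycloaddition of an azide to an alkyne. The left side holds two molecules. Benzenesulfonyl azide has a chain of three nitrogens, N6, N8 and N4: N6 is bonded to sulfur and doubly bonded to N8, the central N8 bears a formal positive charge and is doubly bonded to N4, and the terminal N4 bears a formal negative charge. Its sulfur also holds two oxygens, each by a double bond, and a phenyl ring. The alkyne is a chain of four carbons: a triple bond joins C1 and C9, C1 is bonded to the carbonyl carbon of the acetyl group, and C9 is a terminal carbon bearing one hydrogen. The right side holds one molecule, built on a triazole ring with five ring atoms, three nitrogens and two carbons. Two bonds form and none breaks. N6-C1 forms between the sulfonyl-bearing nitrogen and the acetyl-bearing carbon, and N4-C9 forms between the terminal nitrogen and the hydrogen-bearing carbon. C1 and C9 are neighbouring ring atoms in the product. The formal charges of the azide are gone. N6 has three bonded neighbours in the product: sulfur, N8 and C1. The sulfonyl and acetyl groups stand on adjacent ring atoms. A reaction energy is the difference between the separate, relaxed molecules of the two sides; electronic energies in the gas phase are used throughout; both levels are run on one set of geometries, from B3LYP-D3(BJ)/def2-SVP. For this step the calculation gives a reaction energy of -68.7 kcal/mol at B3LYP-D3(BJ)/def2-SVP and of -57.4 kcal/mol at B3LYP-D3(BJ)/def2-TZVP: a shift of +11.3 kcal/mol. Over 427 counted steps of this class, the shift has a median of +8.2 kcal/mol, eight of ten from +7.1 kcal/mol to +9.3 kcal/mol; this step, one of those counted, lies over that span. As to a further step of the class, the class's rule gives its reaction energy at B3LYP-D3(BJ)/def2-TZVP as the one at B3LYP-D3(BJ)/def2-SVP plus 8.2 kcal/mol, with a margin of 1.1 kcal/mol, as far as that span reaches from the median; that margin is on the change of level alone. For this step the rule yields -68.7 kcal/mol plus 8.2 kcal/mol, that is -60.5 kcal/mol; at B3LYP-D3(BJ)/def2-TZVP the calculation gives -57.4 kcal/mol; the difference, 3.1 kcal/mol, is outside the margin.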